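`C[B-:7](C)([CH2:8][CH:3]=[CH2:6])[NH+:5]=[CH2:1]`

Two methyl groups stand on B7 in `C[B-:7](C)([CH2:8][CH:3]=[CH2:6])[NH+:5]=[CH2:1]`, and the allyl group is bound to the same boron through C8. B7 bears a formal negative charge. Its neighbour N5 bears a formal positive charge, one hydrogen and a double bond to the methylene carbon C1.

What stands on the other side? The product is `C[B:7](C)[NH:5][CH2:1][CH2:6][CH:3]=[CH2:8]`, a molecule with no formal charge on any atom.

As drawn, from left to right, this step is a transfer of the allyl group from boron to the imine carbon within the adduct of an allylborane with an imine, over a ring of six, giving an aminoborane.

What sits at the two carbons that meet? Neither C1 nor C6 carries a substituent: each is a methylene end with two hydrogens.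

Which bonds are new on the product side, and which are gone? C6-C1 forms, joining the terminal carbon C6 of the allyl group to the imine carbon C1. C8-B7 breaks.

What becomes of the double bonds? C6-C3 drops to a single bond, C3-C8 rises to a double bond, and N5-C1 drops to a single bond.

Where does the chain end? In the product it runs from N5 through C1, C6 and C3 to C8, now a terminal methylene carbon.

Geometries, harmonic frequencies and energies are all computed at B3LYP-D3(BJ)/def2-SVP in the gas phase; in this class one molecule becomes another; both reaction energies are differences between the reactant and the product, each at its lowest located minimum, product side less reactant side.

This step's reaction energy: -32.0 kcal/mol in electronic energy, -30.6 kcal/mol with zero-point energy; the correction is +1.4 kcal/mol.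

The correction is a change in zero-point energy, the energy that every vibration keeps even at absolute zero: as many molecules leave as entered, and what changes is how stiff the vibrations are.

Across all classes, over 14,077 computed steps in which one molecule becomes another (none larger than 26 non-hydrogen atoms), the corrections centre on a median of 0.0 kcal/mol, with four in five between -0.9 kcal/mol and +1.8 kcal/mol; so a step of no known class is estimated by its electronic reaction energy unchanged, with 1.8 kcal/mol as the margin.

In this one class 42 steps are counted: median correction +1.8 kcal/mol, four fifths of them between +1.4 kcal/mol and +2.2 kcal/mol; the step told here stands at the lower end of that range.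

To estimate the reaction energy with zero-point energy of a further step of this class, add 1.8 kcal/mol to its electronic reaction energy and allow 0.4 kcal/mol (how far that range reaches from its median); both margins are on the correction between the two kinds of energy, neither on the level's own error.

On this step the coarser rule adds nothing: -32.0 kcal/mol against -30.6 kcal/mol computed, 1.4 kcal/mol apart, inside the coarser rule's margin of 1.8 kcal/mol.

By the class's median, -32.0 kcal/mol plus 1.8 kcal/mol, the estimate for this step is -30.2 kcal/mol: a gap of 0.4 kcal/mol to the computed -30.6 kcal/mol, inside the class's margin of 0.4 kcal/mol; of the two the class's rule lands nearer.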